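`[CH:8]#[N+:7][CH2-:1].C[C:2]#[C:6]c1cccnc1>>C[C:2]1=[C:6](c2cccnc2)[CH:8]=[N:7][CH2:1]1`

`C[C:8]#[N+:7][CH2-:1].C[C:2]#[C:6]c1cccnc1>>C[C:8]1=[N:7][CH2:1][C:2](C)=[C:6]1c1cccnc1`

One class holds both reactions shown: taken from left to right as drawn, either one is a 1,3-dipolar cycloaddition of a nitrile ylide to an alkyne.

The single change between the two structures is one group: a hydrogen atom in the hydrogen member, a methyl group in the methyl member. On the left-hand side of each reaction stand two molecules. One is the nitrile ylide, in which C8 is triply bonded to N7 and N7 is joined to the methylene carbon C1, with a formal positive charge on N7 and a formal negative charge on C1. The other is the alkyne, whose C6-C2 triple bond carries a pyridine ring on C6 and a methyl group on C2. On the right-hand side stands one uncharged molecule with a five-membered ring. That ring runs through C1, C2, C6, C8 and N7. In both members it holds two bonds that the left-hand side lacks: C8-C6, which joins the ylide carbon to the pyridine-bearing carbon, and C1-C2, which joins the methylene carbon to the methyl-bearing alkyne carbon. No bond is gone. C6-C2 is a double bond on the right, and the triple bond between C8 and N7 is a double bond there. The changed group sits directly on C8 on each side: on the left on the triply bonded ylide carbon, on the right on the ring carbon that holds the new C8-C6 bond and the double bond to N7.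

Reactants and products keep their gas-phase structures, and the solvent model is applied to these in a single-point calculation; for both members the reaction energy is taken between the separate, relaxed molecules of the two sides, right-hand side less left-hand side; two reaction energies within 1.0 kcal/mol of each other are too close to call; otherwise the more negative one is named as the lower; the four reaction energies are electronic energies, computed at B3LYP-D3(BJ)/def2-SVP.

In the gas phase, -89.1 kcal/mol is computed as the reaction energy of the hydrogen member, -89.9 kcal/mol as that of the methyl member; with a difference of 0.8 kcal/mol no lower member is named.

For the reaction energy in a conductor-like polarizable continuum model of acetonitrile the calculation returns -88.8 kcal/mol for the hydrogen member and -89.9 kcal/mol for the methyl member; the two differ by 1.1 kcal/mol, with the methyl member the lower.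

Subtracting the hydrogen member's reaction energy from the methyl member's gives the energy of a formal exchange: the methyl member's reaction forwards, the hydrogen member's backwards.

The shifts from the gas phase to the conductor-like model of acetonitrile are +0.3 kcal/mol (the hydrogen member) and 0.0 kcal/mol (the methyl member); the difference was -0.8 kcal/mol and becomes -1.1 kcal/mol: a change of 0.3 kcal/mol.

For this class the count runs over 175 pairs, which draw on 187 reactions: by size, reaction energies shift by 1.0 kcal/mol in the median and differences change by 0.3 kcal/mol; eight in ten differences change by no more than 0.6 kcal/mol; a lower member is named in the gas phase in 99 pairs; in the conductor-like model of acetonitrile that member stays lower in 87, gives way in none, and the call is too close in 12; this pair was itself counted.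

On a further pair from this class, take the difference in the conductor-like model of acetonitrile to be its value in the gas phase: within 0.6 kcal/mol of that value eight times out of ten; in 87 of the 99 ranked pairs the lower member stays the same; the 0.3 kcal/mol of a difference compares with 1.0 kcal/mol for a reaction energy on its own: at least double; the 0.6 kcal/mol reflects how the differences scatter, not how accurate the continuum model is.

The rule, applied to this pair, misses by 0.3 kcal/mol, within the 0.6 kcal/mol allowed; in the gas phase no lower member can be named, while in the conductor-like model of acetonitrile the methyl member lies lower.

How often such an estimate holds was counted on some computed cases of the class; for further cases it may hold less often.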